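In `C[Si-:8](C)[S@H+:1]C1(c2cccc(Cl)c2)CC1>>C[SiH:8](C)[S:1]C1(c2cccc(Cl)c2)CC1`, S1-H1 breaks and Si8-H1 forms. The hydrogen H1 leaves sulfur and arrives on the silicon atom next to it, while S1 and Si8 stay bonded to one another from start to end. The reactant is drawn with a formal plus sign on S1 and a formal minus sign on Si8; the product carries neither sign. Silicon bears two methyl groups throughout.

All six members share these reacting atoms and their labels. Each reactant also holds a three-membered carbon ring. One ring carbon carries both the sulfur and the group that varies. The attaching atom of that group stands two bonds from S1 and three bonds from Si8, and the variation therefore never touches a reacting atom directly.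

As drawn, the members fall into two groups. Four carry a substituted phenyl ring: the 3-chlorophenyl member above, the pentafluorophenyl member `C[Si-](C)[SH+]C1(c2c(F)c(F)c(F)c(F)c2F)CC1`, the 2-chlorophenyl member `C[Si-](C)[SH+]C1(c2ccccc2Cl)CC1` and the 4-chlorophenyl member `C[Si-](C)[SH+]C1(c2ccc(Cl)cc2)CC1`. The three chlorophenyl members differ in the place of the chlorine on the ring alone, and in the 2-chlorophenyl member it stands on the ring carbon beside the point of attachment. Two carry an open chain: the isopropyl member `CC(C)C1([SH+][Si-](C)C)CC1`, branched at the attaching carbon, and the propyl member `CCCC1([SH+][Si-](C)C)CC1`, unbranched.

How high is the barrier to this shift of H1 in each member, and which other quantity changes from member to member along with it?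

The setting, unless another is named: electronic energy, ωB97M-V/def2-TZVP//B3LYP-D3(BJ)/def2-SVP, the gas phase, with a barrier measured from the reactant at its lowest located minimum.

Setting two phenyl rings side by side, the barrier in electronic energy above the reactant at its lowest located minimum at ωB97M-V/def2-TZVP//B3LYP-D3(BJ)/def2-SVP in the gas phase for the pentafluorophenyl member, 14.0 kcal/mol, is lower than that for the 3-chlorophenyl member, 15.3 kcal/mol. A second pair joins the branched chain to the chlorine beside the point of attachment: the barrier in electronic energy above the reactant at its lowest located minimum at ωB97M-V/def2-TZVP//B3LYP-D3(BJ)/def2-SVP in the gas phase for the isopropyl member, 15.7 kcal/mol, and that for the 2-chlorophenyl member, 15.7 kcal/mol, are about the same. The third pair joins the unbranched chain to the remaining chlorophenyl ring: the barrier in electronic energy above the reactant at its lowest located minimum at ωB97M-V/def2-TZVP//B3LYP-D3(BJ)/def2-SVP in the gas phase for the propyl member, 15.0 kcal/mol, and that for the 4-chlorophenyl member, 15.0 kcal/mol, are about the same.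

How wide is the whole span? The calculation gives a range of 1.7 kcal/mol between the lowest and the highest value of the barrier in electronic energy above the reactant at its lowest located minimum at ωB97M-V/def2-TZVP//B3LYP-D3(BJ)/def2-SVP in the gas phase in the series. Beside it stands a range of 2.0 kcal/mol between the lowest and the highest value of the barrier in electronic energy above the reactant at its lowest located minimum at B3LYP-D3(BJ)/def2-SVP in the gas phase in the series.

Does the reaction energy change from member to member along with the barrier? Two of the chlorophenyl members give a reaction energy for the 3-chlorophenyl member of -55.8 kcal/mol in electronic energy between the reactant and the product, each at its lowest located minimum at ωB97M-V/def2-TZVP//B3LYP-D3(BJ)/def2-SVP in the gas phase and a reaction energy for the 4-chlorophenyl member of -55.5 kcal/mol in electronic energy between the reactant and the product, each at its lowest located minimum at ωB97M-V/def2-TZVP//B3LYP-D3(BJ)/def2-SVP in the gas phase. The remaining phenyl rings give a reaction energy for the 2-chlorophenyl member of -53.8 kcal/mol in electronic energy between the reactant and the product, each at its lowest located minimum at ωB97M-V/def2-TZVP//B3LYP-D3(BJ)/def2-SVP in the gas phase and a reaction energy for the pentafluorophenyl member of -57.4 kcal/mol in electronic energy between the reactant and the product, each at its lowest located minimum at ωB97M-V/def2-TZVP//B3LYP-D3(BJ)/def2-SVP in the gas phase. The two chains give a reaction energy for the propyl member of -54.7 kcal/mol in electronic energy between the reactant and the product, each at its lowest located minimum at ωB97M-V/def2-TZVP//B3LYP-D3(BJ)/def2-SVP in the gas phase and a reaction energy for the isopropyl member of -54.3 kcal/mol in electronic energy between the reactant and the product, each at its lowest located minimum at ωB97M-V/def2-TZVP//B3LYP-D3(BJ)/def2-SVP in the gas phase.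

Next comes the transition state. How far have the two bonds to H1 come there?

The bond orders are of Wiberg's kind, in the IAO basis and the charges are IAO charges, at B3LYP-D3(BJ)/def2-SVP. The transition state is central in all six members. The optimised structures have lengths of 1.67 Å for Si8-H1 and 1.64 Å for S1-H1 at the transition state of the 3-chlorophenyl member and lengths of 1.67 Å for Si8-H1 and 1.64 Å for S1-H1 at the transition state of the 4-chlorophenyl member. For the other two phenyl rings they have lengths of 1.67 Å for Si8-H1 and 1.64 Å for S1-H1 at the transition state of the 2-chlorophenyl member and lengths of 1.67 Å for Si8-H1 and 1.64 Å for S1-H1 at the transition state of the pentafluorophenyl member. The chains come with lengths of 1.69 Å for Si8-H1 and 1.61 Å for S1-H1 at the transition state of the propyl member and lengths of 1.69 Å for Si8-H1 and 1.62 Å for S1-H1 at the transition state of the isopropyl member.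

Si8 is the atom that takes up H1. What charge does it carry at the transition state from member to member? The calculation places 0.55 e on Si8 at the transition state of the 3-chlorophenyl member and 0.55 e on Si8 at the transition state of the 4-chlorophenyl member. The other two phenyl rings come with 0.54 e on Si8 at the transition state of the 2-chlorophenyl member and 0.56 e on Si8 at the transition state of the pentafluorophenyl member. The chains carry 0.52 e on Si8 at the transition state of the propyl member and 0.52 e on Si8 at the transition state of the isopropyl member.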